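`C/[C:4](N)=[C:7](/O)[C:5](N)=[O:1]`

The ring of atoms in which the bonds change is C4, C7, C5 and O1, four atoms at the saddle point of `C/[C:4](N)=[C:7](/O)[C:5](N)=[O:1]>>C[C:4]1(N)[O:1][C:5](N)=[C:7]1O`.

What changes in this step is this: a carbon-oxygen bond forms, a carbon-carbon single bond becomes a double bond, a carbon-carbon double bond becomes a single bond and a carbon-oxygen double bond becomes a single bond; the class of this step holds steps that start from one molecule, taken from a public data set and computed anew, that share one pattern of such changes with it. For the class it counts which bonds change and which of them share an atom, nothing else in the molecule; no member has more than 8 non-hydrogen atoms.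

What is the reactant? It is an open chain. C4 bears a methyl group and an amino group and is double-bonded to C7. C7 bears a hydroxyl group and is joined by a single bond to C5. C5 bears an amino group and is double-bonded to O1. That end of the chain is an amide.

Which bonds change, and between which atoms? C4-O1 forms between the amide oxygen and the carbon that bears the methyl group. C7-C4 drops to a single bond. C7-C5 rises to a double bond. C5-O1 drops to a single bond.

What is new in the product? It has a ring, with O1 as a single-bonded oxygen between C4 and C5. C4 now bears four single bonds: to its methyl group, its amino group, O1 and C7. The carbon-carbon double bond of the ring joins C5, with its amino group, to C7, with its hydroxyl group.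

B3LYP-D3(BJ)/def2-SVP, gas phase, for energies, geometries and harmonic frequencies alike; in this class one molecule passes through the saddle point, and both barriers count from the minimum at the reactant end of the path. At absolute zero the vibrations still hold energy, the zero-point energy; its change up to the saddle point corrects the electronic barrier. This step's barrier: 51.1 kcal/mol in electronic energy, 50.2 kcal/mol with zero-point energy; the correction is -0.9 kcal/mol. Among 108 steps of this class the correction runs from -1.6 kcal/mol to -0.3 kcal/mol in four cases of five, with -0.9 kcal/mol as its median; the step told here lies inside that range. For a further step of the class: its electronic barrier less 0.9 kcal/mol, margin 0.7 kcal/mol: enough in at least four of five counted steps. 51.1 kcal/mol less 0.9 kcal/mol leaves 50.2 kcal/mol; computed: 50.2 kcal/mol; the gap, 0.0 kcal/mol, lies inside the margin.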